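What did the forecaster have in hand? Only the drawn molecules, the roster of changing bonds, and the questions to be answered. It had no energy, no geometry and no bond order.

The reactants are `CC[CH:1]=[O:4]` and `O[C:3](O)([OH:10])[CH2:2][CH3:9]`. The products are `O[C:3](O)=[O:10]`, `[CH2:9]=[CH2:2]` and `CC[CH2:1][OH:4]`. Read from the drawings, H9-C1 forms and H10-O4 forms. C9-H9 breaks, C3-C2 breaks and O10-H10 breaks. C2-C9 rises to a double bond, C3-O10 rises to a double bond, and C1-O4 drops to a single bond. The reacting atoms form a ring of eight atoms at the transition state.

How high should the barrier be? The forecaster reasoned that the three hydroxyl groups on C3 would push electron density into the leaving alkyl fragment and ease the hydride-like departure of H9 toward C1. It reasoned that H10 and H9 moving in opposite directions would moderate the separation of charge, but it was mistaken about the directions: both pass from the triol to the aldehyde. The forecaster thought that breaking a carbon-carbon and a carbon-hydrogen bond in one uncatalysed event should nonetheless be costly. For the geometry, C3-C2 was expected to be stretched past its normal length but not ruptured. O10-H10 was expected to be only a little elongated, since the forecaster thought that proton transfers between oxygens complete after the heavy-atom motion. The transition state should then be central.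

The energies are electronic energies at B3LYP-D3/TZVP in the gas phase, each side as the set optimised it, each molecule on its own: the energies and the saddle point come from the RGD1 data set, which assigned the saddle point to this reaction with a trained classifier and reports no path followed from it at a DFT level. Ours are the bond orders (Wiberg, IAO basis) and the IAO charges, at B3LYP-D3(BJ)/def2-SVP on the set's geometries.

What has to be known about the carbon-carbon bond? Its length at the saddle point, for which the optimised structure has a C3-C2 distance of 1.80 Å at the transition state. The forecast of 2.10 Å for C3-C2 was 0.30 Å too long. Its bond order belongs beside that length: the analysis gives C3-C2 with a bond order of 0.59, and C3-C2 has made 38% of its change in bond order.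

Where does the hydroxyl hydrogen sit? The geometry shows an O10-H10 distance of 1.70 Å and an H10-O4 distance of 0.99 Å. On the oxygen-hydrogen bond of the triol, the forecast of 1.15 Å for O10-H10 was 0.55 Å too short. In terms of bond order, O10-H10 has made 85% of its change in bond order, and H10-O4 has made 83% of its change in bond order. Set against the carbon-carbon bond, at the transition state, C3-C2 is less advanced than O10-H10.

And the other hydrogen, H9? The saddle point has a C9-H9 distance of 1.40 Å at the transition state and an H9-C1 distance of 1.25 Å. The shares here: C9-H9 has made 61% of its change in bond order, and H9-C1 has made 60% of its change in bond order. Also, at the transition state, C3-C2 is less advanced than C9-H9.

What do the five bonds give as a whole? On average the several forming and breaking bonds stand at 65% of their change in bond order at the transition state. As to the position of the saddle point, the blind forecast that the transition state would be central does not hold: the saddle point is late.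

What do the two sides differ by in energy? The calculation finds a reaction energy that comes to 21.7 kcal/mol. The way back has a reverse barrier of 40.6 kcal/mol above the separate products. The forward direction comes out with a barrier of 62.3 kcal/mol above the separate reactants. The blind forecast of 34.0 kcal/mol for the barrier was 28.3 kcal/mol too low. A second calculation, at the more reliable ωB97M-V/def2-TZVP//B3LYP-D3(BJ)/def2-SVP and with each molecule at its lowest located minimum, gives this step a forward barrier of 72.4 kcal/mol.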